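`CC(C)(C)/[CH:2]=[CH:5]/[CH2:8][N:4]=[N+:6]=[N-:7]>>CC(C)(C)[C@@H:2]([CH:5]=[CH2:8])[N:7]=[N+:6]=[N-:4]`

`COC(=O)c1ccc(/[CH:2]=[CH:5]/[CH2:8][N:4]=[N+:6]=[N-:7])cc1>>COC(=O)c1ccc([C@@H:2]([CH:5]=[CH2:8])[N:7]=[N+:6]=[N-:4])cc1`

The two reactions drawn here belong to one class: read from left to right, each is a [3,3]-sigmatropic shift of an allylic azide (Winstein rearrangement).

The single change between the two structures is the group on C2: the tert-butyl member has a quaternary carbon with three methyl groups there, the 4-(methoxycarbonyl)phenyl member a benzene ring whose para position holds a methyl ester. The rest of each reactant is one and the same chain. C2 is doubly bonded to C5 in an alkene drawn trans, C5 is bonded to the methylene carbon C8, and C8 carries the azide through N4, with N6 in the middle of the nitrogen chain and N7 at its end. Both reactions use these atoms in the same way. N7-C2 forms and N4-C8 breaks. C5-C2 drops to a single bond, and C8-C5 rises to a double bond. The three nitrogens stay linked as a chain and exchange their roles at its ends: N7, terminal in the reactant, is the atom bound to carbon in the product, and N4 is the terminal atom there. The changed group sits directly on C2, an atom that gains a bond to nitrogen. Each product is again an allylic azide: C2 carries hydrogen, the changed group, the azide and a vinyl group built from C5 and C8, and it is drawn as a stereocentre of one configuration.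

For either member a barrier is the height above the reactant at its lowest located minimum; every barrier below is computed at B3LYP-D3(BJ)/def2-SVP in the gas phase; both kinds of energy are asked on one set of geometries, optimised at B3LYP-D3(BJ)/def2-SVP, with the harmonic frequencies from there; at 1.0 kcal/mol or less a gap counts as too close to call; for the free energies every molecule counts as an ideal gas at 1 atm and 298.15 K.

In electronic energy, the tert-butyl member has a barrier of 23.5 kcal/mol and the 4-(methoxycarbonyl)phenyl member one of 25.7 kcal/mol; the tert-butyl member's is the lower by 2.2 kcal/mol.

The tert-butyl member comes to a barrier of 24.1 kcal/mol in free energy, the 4-(methoxycarbonyl)phenyl member to one of 25.6 kcal/mol: the tert-butyl member has the lower one, by 1.5 kcal/mol.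

From electronic energy to free energy the tert-butyl member's barrier moves by +0.6 kcal/mol and the 4-(methoxycarbonyl)phenyl member's by -0.1 kcal/mol; with its sign, as the 4-(methoxycarbonyl)phenyl member's barrier less the tert-butyl member's, the gap reads +2.2 kcal/mol and then +1.5 kcal/mol: a move of 0.7 kcal/mol.

Across 106 counted pairs of 82 reactions in this class, barriers move by 0.1 kcal/mol in the median, gaps by 0.3 kcal/mol, each taken without its sign; in eight of ten pairs the gap moves by 0.6 kcal/mol at most; 92 of the pairs have a gap that is called in electronic energy: in free energy the order is kept in 87 of these, turned round in none and too close to call in 5; this pair is one of those counted.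

With a further pair of the class in view, the gap in electronic energy carries over to free energy as it is, within 0.6 kcal/mol in eight cases of ten; a barrier by itself moves by 0.1 kcal/mol in the median, no further than a gap (0.3 kcal/mol); the 0.6 kcal/mol comes from the spread of the gaps' moves and holds nothing of the error of the harmonic treatment.

With 0.7 kcal/mol, the move of this pair's gap lies beyond the 0.6 kcal/mol that eight of ten keep; the pair's order holds: the tert-butyl member has the lower barrier in electronic energy and in free energy.

How often such an estimate holds was counted on some computed cases of the class; for further cases it may hold less often.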